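In `C[Si](C)(C)[N:4]=[N+:1]=[N-:5]` a trimethylsilyl group sits on N4, which is joined through the central N1 to the terminal N5. In `COC(=O)[CH:8]=[CH2:3]` the methyl ester group sits on C8, and C3 is an unsubstituted methylene end. N4-C3 forms and N5-C8 forms in the same step, and the product `COC(=O)[C@@H:8]1[N:5]=[N:1][N:4]([Si](C)(C)C)[CH2:3]1` holds a ring of five atoms. At the transition state the reacting atoms form a ring of five atoms, with the ester carbonyl group s-cis to the reacting C8-C3 double bond.

The forecaster reasoned that the azide would pass electron density into the empty orbital of the acrylate. It mistook N5 for the more nucleophilic end of the azide, which is in fact the substituted N4, and it reasoned that C3 would be the more electrophilic carbon of the alkene. On that mistaken view of the azide, the pairing drawn here would be the less natural of the two regiochemistries, and the barrier was expected to lie somewhat above that of a matched pairing. The forecaster thought that the silyl group next to the forming N4-C3 bond would add some further cost. For the reaction energy the forecaster argued that two pi bonds would be traded for two sigma bonds to carbon, and it expected a marked release of energy.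

A convention comes before any energy: unless something else is named, an energy here is an electronic energy at ωB97M-V/def2-TZVP on geometries from B3LYP-D3(BJ)/def2-SVP in the gas phase, and a barrier is counted from the separated molecules. For this saddle point the calculation finds a barrier of 17.3 kcal/mol in electronic energy above the separated molecules at ωB97M-V/def2-TZVP//B3LYP-D3(BJ)/def2-SVP in the gas phase. On the height of the step, the blind forecast of 23.0 kcal/mol for the barrier in electronic energy above the separated molecules at ωB97M-V/def2-TZVP//B3LYP-D3(BJ)/def2-SVP in the gas phase was 5.7 kcal/mol too high. The blind forecast of -30.0 kcal/mol for the reaction energy in electronic energy between the separate, relaxed molecules of the two sides at ωB97M-V/def2-TZVP//B3LYP-D3(BJ)/def2-SVP in the gas phase was 8.3 kcal/mol too low.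

The kind of energy is varied next. With zero-point energy the result is a barrier of 18.5 kcal/mol in electronic energy with zero-point energy above the separated molecules at ωB97M-V/def2-TZVP//B3LYP-D3(BJ)/def2-SVP in the gas phase. The enthalpy follows as a barrier of 17.9 kcal/mol in enthalpy above the separated molecules at ωB97M-V/def2-TZVP//B3LYP-D3(BJ)/def2-SVP in the gas phase. The harmonic free energy amounts to a barrier of 32.1 kcal/mol in free energy (harmonic, 1 atm) above the separated molecules at ωB97M-V/def2-TZVP//B3LYP-D3(BJ)/def2-SVP in the gas phase. Treating the low modes differently leads to a barrier of 32.6 kcal/mol in free energy (low modes after Grimme, 1 atm) above the separated molecules at ωB97M-V/def2-TZVP//B3LYP-D3(BJ)/def2-SVP in the gas phase. The standard state of a free energy for a dissolved species is a fixed reference concentration of one mole per litre, in place of the fixed reference pressure used for a gas. In that standard state the computed value is a barrier of 30.7 kcal/mol in free energy (low modes after Grimme, 1 M) above the separated molecules at ωB97M-V/def2-TZVP//B3LYP-D3(BJ)/def2-SVP in the gas phase.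

The level of theory is then changed on fixed geometries: with the saddle point and the minima on both sides kept as optimised at B3LYP-D3(BJ)/def2-SVP, the barrier in electronic energy above the separated molecules in the gas phase comes to 11.8 kcal/mol at B3LYP-D3(BJ)/def2-SVP, 16.5 kcal/mol at B3LYP-D3(BJ)/def2-TZVP, 11.2 kcal/mol at PBE0-D3(BJ)/def2-SVP, 15.5 kcal/mol at ωB97X-D/def2-SVP and 17.3 kcal/mol at ωB97M-V/def2-TZVP. For the basis set, set against B3LYP-D3(BJ)/def2-SVP, B3LYP-D3(BJ)/def2-TZVP//B3LYP-D3(BJ)/def2-SVP raises the barrier, counted from the separated molecules, by 4.7 kcal/mol, both in electronic energy in the gas phase. Among the functionals, set against B3LYP-D3(BJ)/def2-SVP, PBE0-D3(BJ)/def2-SVP//B3LYP-D3(BJ)/def2-SVP moves the barrier, counted from the separated molecules, by 0.7 kcal/mol, which counts as about the same, both in electronic energy in the gas phase. Likewise, set against B3LYP-D3(BJ)/def2-SVP, ωB97X-D/def2-SVP//B3LYP-D3(BJ)/def2-SVP raises the barrier, counted from the separated molecules, by 3.7 kcal/mol, both in electronic energy in the gas phase. The medium comes at the end: going from the gas phase to a conductor-like polarizable continuum model of toluene at B3LYP-D3(BJ)/def2-SVP, in electronic energy, moves the barrier, counted from the separated molecules, by 0.9 kcal/mol, which counts as about the same. Finally, going from the gas phase to a conductor-like polarizable continuum model of acetonitrile at B3LYP-D3(BJ)/def2-SVP, in electronic energy, raises the barrier, counted from the separated molecules, by 1.5 kcal/mol.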